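`CN1[CH2:3][CH:4]=[CH:6][CH2:7]1>>Cn1[cH:3][cH:4][cH:6][cH:7]1.[H][H]`

`COC(=O)O[C:6]1=[CH:4][CH2:3]N(C)[CH2:7]1>>COC(=O)O[c:6]1[cH:4][cH:3]n(C)[cH:7]1.[H][H]`

Taken from left to right as drawn, the one reaction is a loss of dihydrogen from a five-membered ring (a 1,4-elimination across the ring) and so is the other.

In both the hydrogen member and the methoxycarbonyloxy member, the left-hand side is one molecule: a five-membered ring of four carbons and a nitrogen, with a methyl group on that nitrogen and one ring double bond, between C4 and C6. C3 and C7 are the two ring carbons bonded to the nitrogen, and each is a methylene carbon. The right-hand side is two molecules: the ring, now with two double bonds as drawn, and dihydrogen. The new bond is H3-H7, between the two hydrogens. Gone are H3-C3 and C7-H7, so C3 and C7 each keep one hydrogen. C3-C4 rises to a double bond, C6-C7 rises to a double bond, and C4-C6 drops to a single bond.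

The one group that is changed stands on C6. In the hydrogen member C6 carries a hydrogen; in the methoxycarbonyloxy member it carries a methoxycarbonyloxy group, bonded through oxygen, on both sides of the reaction. C6 is itself an atom of C4-C6 and C6-C7, and it is bonded directly to C7, which gives up H7. C4 stands between C6 and C3, which gives up H3.

A reaction energy is, for both members, the difference between the separate, relaxed molecules of the two sides, left-hand side subtracted from right-hand side; neither the kind of energy nor the medium changes: each number is an electronic reaction energy in the gas phase; which member has the lower, that is the more negative, reaction energy is said only for differences above 1.0 kcal/mol; the structures of reactants and products were optimised once, at B3LYP-D3(BJ)/def2-SVP, and both levels use them.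

The reaction energies at M06-2X/def2-TZVP are 3.1 kcal/mol (the hydrogen member) and 6.2 kcal/mol (the methoxycarbonyloxy member); the hydrogen member's reaction energy is the lower of the two, by 3.1 kcal/mol.

At ωB97M-V/def2-TZVP, 5.3 kcal/mol is computed as the reaction energy of the hydrogen member, 8.3 kcal/mol as that of the methoxycarbonyloxy member, so that the hydrogen member lies 3.0 kcal/mol lower.

The methoxycarbonyloxy member's reaction energy less the hydrogen member's equals the energy of an exchange on paper, in which the methoxycarbonyloxy member's reaction runs forwards and the hydrogen member's backwards.

The hydrogen member's reaction energy shifts by +2.2 kcal/mol between M06-2X/def2-TZVP and ωB97M-V/def2-TZVP; the methoxycarbonyloxy member's shifts by +2.1 kcal/mol; that takes the difference from +3.1 kcal/mol to +3.0 kcal/mol: a change of 0.1 kcal/mol.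

Within the class (213 counted pairs from 178 reactions), signs aside, the median is 1.3 kcal/mol for a reaction energy's shift and 0.1 kcal/mol for a difference's change, and 0.2 kcal/mol bounds the change in eight pairs out of ten; a lower member can be named at M06-2X/def2-TZVP in 90 pairs: at ωB97M-V/def2-TZVP the same member is lower in 87, the other in none, and the call is too close in 3; this pair is part of that count.

For one more pair from the class, carry the difference at M06-2X/def2-TZVP over unchanged; eight times out of ten the difference at ωB97M-V/def2-TZVP lies within 0.2 kcal/mol of that; the ranking is kept in 87 of 90 ranked pairs; the 0.1 kcal/mol of a difference compares with 1.3 kcal/mol for a reaction energy on its own: at least double; agreement between the two settings is counted; the accuracy of either level is a separate matter.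

In this pair the difference changes by 0.1 kcal/mol, within the rule's 0.2 kcal/mol; and the hydrogen member keeps the lower reaction energy from M06-2X/def2-TZVP to ωB97M-V/def2-TZVP.

How often such an estimate holds was counted on some computed cases of the class; for further cases it may hold less often.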